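`CO[C:2](=[O:1])[N-:6][N+:9]#[C:7]c1ccc(C#N)cc1>>CO[c:2]1[o:1][c:7](-c2ccc(C#N)cc2)[n:9][n:6]1`

`CO[C:2](=[O:1])[N-:6][N+:9]#[C:7]c1ccc(C(F)(F)F)cc1>>CO[c:2]1[o:1][c:7](-c2ccc(C(F)(F)F)cc2)[n:9][n:6]1`

The two reactions shown share their class: either one, taken from left to right as drawn, is a ring closure of an N-acyl nitrile imine to a 1,3,4-oxadiazole.

The single change between the two: the 4-cyanophenyl member has a cyano group on the phenyl ring where the 4-(trifluoromethyl)phenyl member has a trifluoromethyl group. The rest of the drawing is common to both members, so one account covers them.

Left-hand side: one open-chain molecule. C2 carries a methoxy group, a double bond to O1 and a single bond to N6. N6 has a formal negative charge and is joined to N9, which has a formal positive charge and a triple bond to C7. C7 bears the phenyl ring.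

Right-hand side: again one molecule, now with a five-membered ring. Going round it: O1, C2, N6, N9, C7, back to O1. The new bond is C7-O1, and it closes the ring. No bond breaks. C2-O1 drops to a single bond. N6-C2 rises to a double bond. C7-N9, triple on the left, is drawn double on the right. Both formal charges are gone.

Where the changed group sits: the phenyl ring is attached directly to C7, an atom whose bonds change, on both sides of the reaction. The cyano or trifluoromethyl group is further off, on the ring carbon para to the one bound to C7.

Lower means further towards the negative; at 1.0 kcal/mol or less apart, two reaction energies are too close to call; a reaction energy is, for both members, the difference between the reactant and the product, each at its lowest located minimum, left-hand side subtracted from right-hand side; the four reaction energies are computed at B3LYP-D3(BJ)/def2-SVP for the gas phase; structures are not part of the comparison: reactants and products are those of B3LYP-D3(BJ)/def2-SVP, and so are the harmonic frequencies; free energy is meant at 298.15 K, with each molecule as an ideal gas at 1 atm.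

In electronic energy, -23.0 kcal/mol is computed as the reaction energy of the 4-cyanophenyl member, -24.8 kcal/mol as that of the 4-(trifluoromethyl)phenyl member: the 4-(trifluoromethyl)phenyl member is lower in reaction energy by 1.8 kcal/mol.

Taken in free energy, the reaction energy is -19.4 kcal/mol in the 4-cyanophenyl member's case and -21.0 kcal/mol in the 4-(trifluoromethyl)phenyl member's, so that the 4-(trifluoromethyl)phenyl member lies 1.6 kcal/mol lower.

On paper, the 4-(trifluoromethyl)phenyl member's reaction forwards and the 4-cyanophenyl member's backwards add up to an exchange, whose energy is the 4-(trifluoromethyl)phenyl member's reaction energy less the 4-cyanophenyl member's.

As the kind of energy changes, the 4-cyanophenyl member's reaction energy shifts by +3.6 kcal/mol, the 4-(trifluoromethyl)phenyl member's by +3.8 kcal/mol; the difference between the two changes by 0.2 kcal/mol, from -1.8 kcal/mol to -1.6 kcal/mol.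

In this class, where 56 pairs of 53 reactions are counted, this change of the kind of energy shifts a reaction energy by 3.7 kcal/mol and the difference within a pair by 0.3 kcal/mol, median sizes; in eight pairs out of ten the difference changes by at most 0.7 kcal/mol; ranking is possible in electronic energy for 30 pairs: in free energy the ranking comes out the same in 29, opposite in none, too close to call in 1; this pair is part of that count.

On a further pair from this class, no correction is applied: the difference in electronic energy is taken over in free energy, and eight times out of ten that misses by 0.7 kcal/mol or less; the lower member stays the lower in 29 of 30 pairs that can be ranked; one reaction energy alone shifts by 3.7 kcal/mol in the median, at least double the 0.3 kcal/mol of a difference; the accuracy of the harmonic treatment is not what these counts test.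

This pair: a change of 0.2 kcal/mol in the difference, within the 0.7 kcal/mol that covers eight pairs in ten; the 4-(trifluoromethyl)phenyl member stays the lower member, in electronic energy and in free energy.

How often such an estimate holds was counted on some computed cases of the class; for further cases it may hold less often.

With the geometries unchanged, a better level, ωB97M-V/def2-TZVP, gives electronic reaction energies of -32.2 kcal/mol for the 4-cyanophenyl member and -34.9 kcal/mol for the 4-(trifluoromethyl)phenyl member.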